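Let us start with two dienes side by side on the board: `C=C/C=C/[N+](=O)[O-]`, the nitro member, and `C=C/C=C/C`, the methyl member. Each of them meets the same aldehyde, `O=CCc1ccc(Br)cc1`. With the atoms labelled, the nitro case reads `O=[N+]([O-])/[CH:8]=[CH:1]/[CH:9]=[CH2:6].Brc1ccc(C[CH:5]=[O:4])cc1>>O=[N+]([O-])[C@H:8]1[CH:1]=[CH:9][CH2:6][O:4][C@@H:5]1Cc1ccc(Br)cc1`.

Let us walk round the ring in that drawing. C8 and C6 are the two outer carbons of the diene, with C1 and C9 between them; C5 is the aldehyde carbon and O4 its oxygen. Two bonds form: C8-C5 and C6-O4. C5-O4 drops to a single bond, C8-C1 drops to a single bond, C9-C6 drops to a single bond, and C1-C9 rises to a double bond. The product is a six-membered ring holding one oxygen, with the arm that carries the bromoarene on C5. All of this is common to the six members, and at the transition state the reacting atoms form a ring of six atoms in each.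

What differs? Only the group on C8. We draw the other four dienes as well: `[CH2:6]=[CH:9]/[CH:1]=[CH:8]/Br`, the bromo member; `[CH2:6]=[CH:9]/[CH:1]=[CH:8]/F`, the fluoro member; `[CH2:6]=[CH:9]/[CH:1]=[CH:8]/Cl`, the chloro member; and `[CH2:8]=[CH:1][CH:9]=[CH2:6]`, the hydrogen member. That group sits directly on a reacting atom, the carbon that takes the new bond to C5. By the atom attached to C8, the six fall into four groups: three halogens in the fluoro, chloro and bromo members, nitrogen in the nitro member, carbon in the methyl member, and hydrogen in the hydrogen member, where C8 is a methylene end. C6 is a methylene end in all six, and the aldehyde stays as drawn.

Two questions go on the board. How high is the climb for each member, and what else changes from member to member along with it?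

To talk about heights we fix the convention: energies are given in electronic energy at ωB97M-V/def2-TZVP//B3LYP-D3(BJ)/def2-SVP in the gas phase and a barrier is counted from the separated molecules, unless something else is named. The members are compared by their exo transition states, and the endo ones are left out. Take the nitro diene: the lowest barrier in electronic energy above the separated molecules at ωB97M-V/def2-TZVP//B3LYP-D3(BJ)/def2-SVP in the gas phase in the series is 20.5 kcal/mol, for the nitro member. Turning to the methyl diene, the highest barrier in electronic energy above the separated molecules at ωB97M-V/def2-TZVP//B3LYP-D3(BJ)/def2-SVP in the gas phase in the series is 25.7 kcal/mol, for the methyl member. Between those two lies a range of 5.2 kcal/mol between the lowest and the highest value of the barrier in electronic energy above the separated molecules at ωB97M-V/def2-TZVP//B3LYP-D3(BJ)/def2-SVP in the gas phase in the series. Next come the hydrogen and chloro members: the barrier in electronic energy above the separated molecules at ωB97M-V/def2-TZVP//B3LYP-D3(BJ)/def2-SVP in the gas phase for the hydrogen member, 24.4 kcal/mol, and that for the chloro member, 23.6 kcal/mol, are about the same. For the remaining pair, the barrier in electronic energy above the separated molecules at ωB97M-V/def2-TZVP//B3LYP-D3(BJ)/def2-SVP in the gas phase for the bromo member, 23.2 kcal/mol, is lower than that for the fluoro member, 24.5 kcal/mol.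

Now we leave the energies for a while. For what comes next, bond orders are Wiberg bond orders in the IAO basis and charges are IAO charges, at B3LYP-D3(BJ)/def2-SVP. What charge does C8 carry at the transition state? The optimised structures have C8 with a charge of -0.14 e at the transition state of the nitro member, C8 with a charge of -0.14 e at the transition state of the methyl member and C8 with a charge of -0.22 e at the transition state of the bromo member. The remaining three have C8 with a charge of 0.14 e at the transition state of the fluoro member, C8 with a charge of -0.16 e at the transition state of the chloro member and C8 with a charge of -0.30 e at the transition state of the hydrogen member. Does the charge on C8 go along with the barrier?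

Among the six members, in four of the eight pairs that differ in both, the lower barrier in electronic energy above the separated molecules at ωB97M-V/def2-TZVP//B3LYP-D3(BJ)/def2-SVP in the gas phase goes with the more negative charge on C8 at the transition state, in the other four with the more positive: the two do not go one way together; in three further pairs the barrier differs though that charge does not.

Now the two new bonds. Where does the saddle point lie along the path? In the calculation, the transition state is central in all six members. Along the new carbon-carbon bond, in rising order of the length of C8-C5 at the transition state: the fluoro member, 2.05 Å, and the hydrogen member, 2.05 Å, about the same; the chloro member, 2.09 Å, and the methyl member, 2.09 Å, and the bromo member, 2.10 Å, about the same; the nitro member, 2.16 Å. Along the new carbon-oxygen bond, in rising order of the length of C6-O4 at the transition state: the nitro member, 1.93 Å; the bromo member, 1.99 Å, and the chloro member, 1.99 Å, and the methyl member, 1.99 Å, about the same; the fluoro member, 2.03 Å, and the hydrogen member, 2.05 Å, about the same. For the nitro member we can also put the two bonds against each other: C6-O4 and C8-C5 are about equally far along at the transition state of the nitro member. Does the C6-O4 distance at the transition state go along with the barrier?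

Among the six members, in seven of the nine pairs that differ in both, the lower barrier in electronic energy above the separated molecules at ωB97M-V/def2-TZVP//B3LYP-D3(BJ)/def2-SVP in the gas phase goes with the shorter C6-O4 distance at the transition state, in the other two with the longer; in two further pairs the barrier differs though that distance does not.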